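Which bonds change in `CC(=O)O[CH2:5][CH2:2][O:6][C:4](C(F)(F)F)=[O:7]>>CC(=O)O[CH:5]=[CH2:2].FC(F)(F)[C:4](=[O:6])[OH:7]`, and what barrier does this step carry?

The step drawn here, read from left to right, is an ester pyrolysis (syn elimination of an acid from a carboxylic or carbonic ester).

The bonds to be made and broken are these: H5-O7 forms, while H5-C5 and C2-O6 break. Three further bonds change their order as drawn: C5-C2 rises to a double bond, O6-C4 rises to a double bond, and C4-O7 drops to a single bond.

The reactant `CC(=O)O[CH2:5][CH2:2][O:6][C:4](=[O:7])C(F)(F)F` is a diester of ethane-1,2-diol: a chain of two carbons, C5 and C2, with an ester oxygen on each. The oxygen on C5 belongs to an acetate group, and every bond of that group stands unchanged on both sides of the arrow. C5 also bears H5 and another hydrogen. C2 bears two hydrogens and O6, the ester oxygen of a trifluoroacetate group. In that group, C4 is joined to O6, to the carbonyl oxygen O7 and to the trifluoromethyl group.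

H5 therefore stands on the carbon next to the one that bears O6, and its new partner is the carbonyl oxygen of the trifluoroacetate group. At the saddle point, the reacting atoms H5, C5, C2, O6, C4 and O7 form a ring of six atoms.

One molecule on the left gives two on the right. The first is vinyl acetate, `[CH2:2]=[CH:5]OC(C)=O`, in which C5 bears one hydrogen and the acetate oxygen, and C2 is a methylene end. The second is trifluoroacetic acid, `[O:6]=[C:4]([OH:7])C(F)(F)F`, in which O6 is now the carbonyl oxygen on C4 and O7 is the hydroxyl oxygen bearing the former H5.

Both barriers count from the reactant at its lowest located minimum, at B3LYP-D3(BJ)/def2-SVP in the gas phase, with geometries and harmonic frequencies of that level; in this class one molecule passes through the saddle point.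

Added here is the change in zero-point energy, the energy that a molecule's vibrations keep even at absolute zero.

51.9 kcal/mol in electronic energy, 46.7 kcal/mol with zero-point energy: a correction of -5.2 kcal/mol.

208 reactions counted for the class: a median correction of -4.7 kcal/mol, four in five between -5.1 kcal/mol and -4.2 kcal/mol.

Taking 4.7 kcal/mol off the electronic barrier of each of these reactions gave the one with zero-point energy to within 0.5 kcal/mol in at least four cases in five: the margin to keep.

Here: 51.9 kcal/mol less 4.7 kcal/mol leaves 47.2 kcal/mol, against 46.7 kcal/mol computed: 0.5 kcal/mol apart, inside the margin.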